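`COc1ccc([C:3]2=[C:6](C)[CH2:2][S:9](=O)(=O)[CH2:5]2)cc1>>COc1ccc([C:3]([C:6](C)=[CH2:2])=[CH2:5])cc1.O=[S:9]=O`

`COC(=O)[C:3]1=[C:6](C)[CH2:2][S:9](=O)(=O)[CH2:5]1>>COC(=O)[C:3]([C:6](C)=[CH2:2])=[CH2:5].O=[S:9]=O`

The two reactions drawn here belong to one class: read from left to right, each is a cheletropic loss of sulfur dioxide from a 3-sulfolene to a diene.

Same in both: the sulfolene ring, five-membered, made of four carbons and one sulfur. S9 carries two oxo oxygens and sits between the methylene carbons C2 and C5. C2 is bonded to C6, C5 is bonded to C3, and C3 and C6 share the ring double bond. C6 carries a methyl group in both members.

The bond changes are shared too. C2-S9 breaks and C5-S9 breaks. As drawn, C2-C6 rises to a double bond, C3-C5 rises to a double bond, and C6-C3 drops to a single bond. Every carbon-carbon link in the diene is already there in the ring.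

What differs is the one group on C3. The 4-methoxyphenyl member has a benzene ring there, attached through one ring carbon, with a methoxy group on the opposite ring carbon. The methoxycarbonyl member has an ester group there, attached through its carbonyl carbon, with the methyl on the ester's single-bonded oxygen. Note the position: C3 has no bond to S9, but its neighbour C5 does, and the C3-C5 and C6-C3 bonds are the ones that change order at C3.

Products: sulfur dioxide from S9 and its oxygens, plus a diene with the chain C2, C6, C3, C5. C2 and C5 are its methylene ends, C6 holds the methyl group, and C3 holds the member's group.

No structure is optimised anew for either level: the geometries are those of B3LYP-D3(BJ)/def2-SVP; gaps of 1.0 kcal/mol or less are left uncalled; both members' barriers are counted from the reactant at its lowest located minimum; every barrier below is an electronic energy in the gas phase.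

At B3LYP/def2-SVP, the 4-methoxyphenyl member has a barrier of 21.6 kcal/mol and the methoxycarbonyl member one of 22.4 kcal/mol; at 0.8 kcal/mol apart the two are too close to call.

At B3LYP-D3(BJ)/def2-SVP one finds a barrier of 20.7 kcal/mol for the 4-methoxyphenyl member and of 22.4 kcal/mol for the methoxycarbonyl member; the 4-methoxyphenyl member's is the lower by 1.7 kcal/mol.

Going from B3LYP/def2-SVP to B3LYP-D3(BJ)/def2-SVP, the barrier of the 4-methoxyphenyl member moves by -0.9 kcal/mol, that of the methoxycarbonyl member by 0.0 kcal/mol: the gap (the methoxycarbonyl member's barrier less the 4-methoxyphenyl member's) goes from +0.8 kcal/mol to +1.7 kcal/mol and so moves by 0.9 kcal/mol.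

For the 397 pairs counted in this class, which 293 reactions make up, the median size of a barrier's move is 0.7 kcal/mol, that of a gap's move 0.5 kcal/mol; 1.1 kcal/mol or less holds for eight of ten gaps; of the 246 pairs whose gap is called at B3LYP/def2-SVP, the order is kept at B3LYP-D3(BJ)/def2-SVP by 192, turned round by none and too close to call for 54; the count holds this pair too.

If a further pair of this class is in question, carry the gap over from B3LYP/def2-SVP to B3LYP-D3(BJ)/def2-SVP unchanged and allow 1.1 kcal/mol, which covers eight cases of ten; a barrier by itself moves by 0.7 kcal/mol in the median, more than a gap (0.5 kcal/mol) but less than twice as far; these numbers are on the change of level alone, not on how true either level is.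

Here the gap moves by 0.9 kcal/mol and so lies within the 1.1 kcal/mol that eight of ten keep; too close to call at B3LYP/def2-SVP, the pair's order is called at B3LYP-D3(BJ)/def2-SVP: the 4-methoxyphenyl member has the lower barrier.

How often such an estimate holds was counted on some computed cases of the class; for further cases it may hold less often.

Outside that comparison, on the same geometries, the more reliable ωB97M-V/def2-TZVP gives barriers of 36.1 kcal/mol for the methoxycarbonyl member and 35.4 kcal/mol for the 4-methoxyphenyl member. By those values the two barriers are too close to rank.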